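The reacting atoms sit at the two ends of one open chain, a ketene carbon at one end and a vinyl terminus at the other, with a para-cyanophenyl group on the chain between them: `N#Cc1ccc(/[C:5]([CH:8]=[CH2:2])=[CH:9]/[CH:7]=[C:4]=O)cc1>>N#Cc1ccc([C:5]2=[CH:8][CH2:2][C:4](=O)[CH:7]=[CH:9]2)cc1`. The step drawn here, read from left to right, is a six-electron ring closure of a dienylketene to a cyclohexa-2,4-dienone. C4, the ketene carbon, holds double bonds to oxygen and to C7 and bears no hydrogen. C7 carries one hydrogen and a single bond to C9, which also carries one hydrogen and stands in a double bond to C5. C5 bears no hydrogen; its two substituents beyond C9 are the para-cyanophenyl group and the vinyl group, attached through C8. C8 carries one hydrogen and a double bond to C2, the terminal methylene carbon with its two hydrogens. Joining the two chain ends, C4-C2 forms. Along the chain between them the drawn double bonds shift: C4-C7 drops to a single bond, C7-C9 rises to a double bond, C9-C5 drops to a single bond, C5-C8 rises to a double bond, and C8-C2 drops to a single bond. What is new in the product is a six-membered carbocycle, in which C4 is a ketone carbon bonded to C2 and C7, and C2 is a ring methylene carbon.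

Geometries from B3LYP-D3(BJ)/def2-SVP; on them electronic energies in the gas phase, barriers from the minimum at the reactant end of the path. 6.9 kcal/mol at B3LYP-D3(BJ)/def2-SVP, 7.9 kcal/mol at B3LYP-D3(BJ)/def2-TZVP: this step's barrier moves by +1.0 kcal/mol between the two. For that change the class's median is +1.0 kcal/mol over 62 steps computed alike; eight of ten lie between +0.8 kcal/mol and +1.2 kcal/mol; this step lies inside that span. An estimate for a next step of the class computed alike: its barrier at B3LYP-D3(BJ)/def2-SVP and the class's median on top, 0.2 kcal/mol either way, for the barrier at B3LYP-D3(BJ)/def2-TZVP; eight of ten or more of the counted steps bear that out. This step's own barriers, 6.9 kcal/mol at B3LYP-D3(BJ)/def2-SVP and 7.9 kcal/mol at B3LYP-D3(BJ)/def2-TZVP, differ by 1.0 kcal/mol; the class's median added gives a sum of 7.9 kcal/mol, 0.0 kcal/mol away: within the allowance. This step is one of the 62 steps counted.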